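Question: for the ring opening `[n:8]1[n:3][c:7]([OH:2])[n:6][o:5]1>>[N:8]([N:3]=[C:7]=[N:6][OH:2])=[O:5]`, describe the step from its structures and state how high the barrier is at each level applied to it.

Answer. The reactant `[n:8]1[n:3][c:7]([OH:2])[n:6][o:5]1` is a five-membered ring made of N8, N3, C7, N6 and O5. C7 is the only carbon, it is flanked in the ring by N3 and N6, and it carries the hydroxyl group through O2. O5 is the ring oxygen and lies between N6 and N8. The product `[N:8]([N:3]=[C:7]=[N:6][OH:2])=[O:5]` is an open chain. In it O5 is bonded to N8 alone, as a nitroso group, and the hydroxyl oxygen O2 is bonded to N6. Three bonds therefore account for the change in connectivity. N6-O5 breaks, which opens the ring. O2-C7 breaks, which detaches the hydroxyl group from carbon. O2-N6 forms, which places that group on the neighbouring nitrogen. C7 is left with two neighbours, N3 and N6, and is drawn with a double bond to each; O5-N8 is drawn as a double bond and N8-N3 as a single bond.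

The saddle point and the minima on both sides of it were optimised at B3LYP-D3(BJ)/def2-SVP in the gas phase; each further level is a single point on these structures. Three questions are open. How high is the barrier for a step that breaks two bonds and moves a hydroxyl group from carbon to nitrogen? What does the product chain cost relative to the ring? By how much does the barrier differ from one level to another?

On the convention, what follows is electronic energy at B3LYP-D3(BJ)/def2-SVP in the gas phase wherever nothing else is named, with each barrier counted from the minimum at the reactant end of the path. For the climb, with the saddle point and the minima on both sides kept as optimised at B3LYP-D3(BJ)/def2-SVP, the barrier in electronic energy above the minimum at the reactant end of the path in the gas phase comes to 95.0 kcal/mol at B3LYP-D3(BJ)/def2-SVP, 94.7 kcal/mol at B3LYP/def2-SVP and 96.3 kcal/mol at M06-2X/def2-TZVP. The chain stands against the ring with a reaction energy of 57.2 kcal/mol in electronic energy between the minima at the two ends of the path at B3LYP-D3(BJ)/def2-SVP in the gas phase. Taking the dispersion term next, at B3LYP-D3(BJ)/def2-SVP, in electronic energy, the D3(BJ) dispersion term moves the barrier, counted from the minimum at the reactant end of the path, by 0.2 kcal/mol, which counts as about the same. The single points then yield a reaction energy of 56.4 kcal/mol in electronic energy between the minima at the two ends of the path at B3LYP/def2-SVP//B3LYP-D3(BJ)/def2-SVP in the gas phase. For the remaining level the same quantity is a reaction energy of 60.9 kcal/mol in electronic energy between the minima at the two ends of the path at M06-2X/def2-TZVP//B3LYP-D3(BJ)/def2-SVP in the gas phase. As for the barrier there, in electronic energy in the gas phase, the change from B3LYP-D3(BJ)/def2-SVP to M06-2X/def2-TZVP//B3LYP-D3(BJ)/def2-SVP raises the barrier, counted from the minimum at the reactant end of the path, by 1.4 kcal/mol.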